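Faced with `C[N:7](C)Cc1ccco1.C=C[CH2:8][F:9]>>C=C[CH2:8][N+:7](C)(C)Cc1ccco1.[F-:9]`, the forecaster reasoned that the amine nitrogen N7 would attack C8 from the side opposite F9. The step drawn here, read from left to right, is a Menshutkin reaction (an amine with an alkyl halide). Partner A is `C[N:7](C)Cc1ccco1`, which bears N7, and partner B is `C=C[CH2:8][F:9]`, which bears C8 and F9.

Read the drawing the way a synthetic chemist reads it. The furan ring has five ring atoms. One methylene links that ring to N7, which also carries two methyl groups. In partner B, C8 is a methylene that carries F9 and stands next to a carbon-carbon double bond. N7-C8 forms and C8-F9 breaks. In the drawn products N7 has four bonds to carbon and F9 stands alone as fluoride.

From these structures alone the forecaster reasoned that fluoride would be a poor leaving group. It argued that the carbon-fluorine bond would be strong and short, and it expected that bond to have to stretch before the nitrogen could bond. The neighbouring double bond should help, and the forecaster expected overlap with the orbital developing on that carbon to ease the climb in part. Stretching of that kind would push the transition state toward the product side, so the forecaster concluded that it would be late. The forecaster pictured the carbon-fluorine bond stretched past its normal length and the new nitrogen-carbon bond still fairly long. It judged that the poor leaving group would raise the barrier, and it expected the double bond to offset only part of that cost.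

Now to the calculation, and to the two changing bonds at the saddle point. Start with the bond that forms. The computed path has N7-C8 at 1.53 Å at the product end of the path and N7-C8 at 2.16 Å at the transition state. The forecast of 2.02 Å for N7-C8 was 0.14 Å too short, which counts as a hit. On the leaving side, the optimised structures have C8-F9 at 1.43 Å at the reactant end of the path and C8-F9 at 1.96 Å at the transition state. The forecast of 1.92 Å for C8-F9 was 0.04 Å too short, which counts as a hit.

Lengths give one reading of the saddle point, and a second reading comes next. The bond orders are of Wiberg's kind, in the IAO basis and the charges are IAO charges. In those terms the structure has an N7-C8 bond order of 0.35 at the transition state and a C8-F9 bond order of 0.33. N7-C8 has made 38% of its change in bond order, and C8-F9 has made 62% of its change in bond order. On average the two forming and breaking bonds stand at 50% of their change in bond order. The blind forecast that the transition state would be late does not hold: the transition state is central.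

A chemist also wants to see where the electrons go. The nitrogen shows a charge of -0.24 e on N7 at the reactant end of the path and a charge of -0.12 e on N7 at the transition state. The carbon under attack shows a charge of 0.05 e on C8 at the reactant end of the path and a charge of -0.01 e on C8 at the transition state. The fluorine shows a charge of -0.39 e on F9 at the reactant end of the path and a charge of -0.74 e on F9 at the transition state. Counted by molecule, partner A has given up 0.31 e of charge at the transition state, and partner B has taken up 0.31 e of charge at the transition state.

That leaves the energies of the step. What follows is enthalpy at B3LYP-D3(BJ)/ma-def2-SVP (with p functions on hydrogen) in a conductor-like polarizable continuum model of acetonitrile wherever nothing else is named, with each barrier counted from the complex of the two partners; the geometries were optimised in that medium too. The orbitals of the separate molecules are the next thing to look at, with the HOMO of partner A at -6.0 eV and the LUMO of partner B at -0.7 eV. Set side by side, the gap from the HOMO of partner B to the LUMO of partner A, 7.5 eV, is larger than the gap from the HOMO of partner A to the LUMO of partner B, 5.3 eV. The question now is what it costs to bend each molecule into its saddle-point shape. The electronic distortion energy of partner B at B3LYP-D3(BJ)/ma-def2-SVP (with p functions on hydrogen) in a conductor-like polarizable continuum model of acetonitrile, 29.7 kcal/mol, is larger than that of partner A, 0.6 kcal/mol. Against that cost stands an electronic interaction energy of -16.0 kcal/mol between the two distorted partners at the transition state at B3LYP-D3(BJ)/ma-def2-SVP (with p functions on hydrogen) in a conductor-like polarizable continuum model of acetonitrile. The path has a single stage. Across the step the calculation arrives at a reaction energy in enthalpy between the minima at the two ends of the path at B3LYP-D3(BJ)/ma-def2-SVP (with p functions on hydrogen) in a conductor-like polarizable continuum model of acetonitrile that comes to -7.4 kcal/mol. What a synthetic chemist reads off at the end is the climb itself, and here the calculation has a barrier of 16.6 kcal/mol in enthalpy above the complex of the two partners at B3LYP-D3(BJ)/ma-def2-SVP (with p functions on hydrogen) in a conductor-like polarizable continuum model of acetonitrile. The blind forecast of 27.0 kcal/mol for the barrier in enthalpy above the complex of the two partners at B3LYP-D3(BJ)/ma-def2-SVP (with p functions on hydrogen) in a conductor-like polarizable continuum model of acetonitrile was 10.4 kcal/mol too high. On the same geometries the more reliable ωB97M-V/def2-TZVP puts this step's barrier 8.3 kcal/mol higher than B3LYP-D3(BJ)/ma-def2-SVP does.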